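Look with me at what sits on and next to the reacting atoms of this step: `CC(=O)c1ccc([N:1]2[CH2:9][CH2:4][C:6]2=O)cc1>>CC(=O)c1ccc([N:1]=[C:6]=O)cc1.[CH2:9]=[CH2:4]`. As drawn, from left to right, this step is a [2+2] cycloreversion of a beta-lactam to an alkene and an isocyanate. On the left you have one molecule, `CC(=O)c1ccc([N:1]2[CH2:9][CH2:4][C:6]2=O)cc1`, and its ring has four atoms. Walking round that ring, you meet N1, C9, C4 and C6. What does the nitrogen carry? N1 bears a benzene ring, and that benzene ring has an acetyl group at the position para to N1. What sits on C6? C6 is the carbonyl carbon of the lactam, and its oxygen is the one group it carries beyond the ring. And the other two ring atoms? C4 and C9 are methylene carbons, each with two hydrogens and with no substituent. On the right you have two molecules: the isocyanate `CC(=O)c1ccc([N:1]=[C:6]=O)cc1` and the alkene `[CH2:9]=[CH2:4]`, which is ethene. What is gone on the product side? C4-C6 breaks, beside the carbonyl carbon. C9-N1 breaks too, and N1 parts from a methylene end. The two bonds that break stand opposite each other in the ring. What is new? C4-C9 rises to a double bond, and its two carbons make up the ethene. N1-C6 rises to a double bond, and C6 now stands between N1 and its oxygen with a double bond to each.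

The class is one in which one molecule becomes two; a reaction energy here is the product side's energy less the reactant side's, taken between the separate, relaxed molecules of the two sides; the level is B3LYP-D3(BJ)/def2-SVP in the gas phase, for geometries and harmonic frequencies too; 298.15 K, every species an ideal gas at 1 atm. The correction of this step is -16.4 kcal/mol: its reaction energy is 21.7 kcal/mol in electronic energy and 5.3 kcal/mol in free energy. One molecule ends as two, so vibration has turned into free motion: the entropy term alone comes to -13.3 kcal/mol; zero-point energy and thermal enthalpy make up the other -3.1 kcal/mol of the correction. Class aside, over 8,144 computed steps in which one molecule becomes two, none larger than 24 non-hydrogen atoms, the middle one of the corrections is -15.1 kcal/mol; four in five stay between -17.1 kcal/mol and -13.3 kcal/mol; for a step whose class is not counted, that gives: electronic reaction energy less 15.1 kcal/mol, margin 2.0 kcal/mol. That margin comes from the steps counted, most of which lose a small molecule, and does not hold for every class: many steps that split a molecule take off about 18 kcal/mol. For the 46 steps counted in this class alone the correction has a median of -16.8 kcal/mol and spans -17.9 kcal/mol to -16.2 kcal/mol in four cases of five; this step's own correction lies inside that range. For a further step of the class: take 16.8 kcal/mol off its electronic reaction energy to obtain the one in free energy; margin 1.1 kcal/mol, that range's farthest reach from its median; the two margins come from how far the corrections scatter; the error of the level itself is in neither. For this step the coarser estimate is 6.6 kcal/mol, the computed value 5.3 kcal/mol: 1.3 kcal/mol away, inside the coarser rule's margin of 2.0 kcal/mol. By the class's rule the estimate is 21.7 kcal/mol less 16.8 kcal/mol, or 4.9 kcal/mol: a gap of 0.4 kcal/mol to the computed 5.3 kcal/mol, inside that rule's margin of 1.1 kcal/mol; here the class's rule comes nearer.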